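Two bonds have to be made in `C[C:3]1=[CH:5][CH:8]=[CH:4]C1.CC(=O)[C:1]#[CH:9]>>CC(=O)[C:1]1=[CH:9][C@H:4]2C[C@:3]1(C)[CH:5]=[CH:8]2`: C3-C1 and C4-C9. The diene is part of a five-membered ring: C3, which carries the methyl group, is joined to C5, C5 to C8 and C8 to C4, and a methylene carbon closes the ring between C4 and C3. The partner is the alkyne, with the acetyl group on C1 and a hydrogen on C9. C3-C5 drops to a single bond, C8-C4 drops to a single bond, C5-C8 rises to a double bond, and the triple bond C1-C9 becomes a double bond. In the product a six-membered ring runs through C3, C5, C8, C4, C9 and C1, and the methylene carbon bridges C3 and C4. The methyl group stays on C3 and the acetyl group on C1.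

As drawn, from left to right, this step is a Diels-Alder reaction with an alkyne as the dienophile. Turning an acyl group about its bond to the alkyne carbon can give more than one saddle point, and only one of them is given here, so its barrier is not shown to be the lowest; in a check of twelve reactions of ester and ketone alkynes (b3lyp-d3bj with def2-svp, three starts each, one group turned) two or three were found, the next about as high as the lowest on ten.

The saddle point of this step and the minima on both sides were optimised at B3LYP-D3(BJ)/def2-SVP in the gas phase, and at that saddle point the reacting atoms form a ring of six atoms. The levels M06-2X/6-311+G(d,p) and M06-2X/def2-TZVP are single points on those same geometries. How far does the barrier of this one saddle point differ from level to level, and in which direction? How high is it at each level? Unless the sentence names something else, read every energy as electronic energy at B3LYP-D3(BJ)/def2-SVP in the gas phase and every barrier as measured from the separated molecules.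

For the first single-point level, from B3LYP-D3(BJ)/def2-SVP to M06-2X/6-311+G(d,p)//B3LYP-D3(BJ)/def2-SVP the barrier, counted from the separated molecules, rises by 6.0 kcal/mol; both barriers are in electronic energy in the gas phase. For the second single-point level, from B3LYP-D3(BJ)/def2-SVP to M06-2X/def2-TZVP//B3LYP-D3(BJ)/def2-SVP the barrier, counted from the separated molecules, rises by 7.5 kcal/mol; both barriers are in electronic energy in the gas phase.

The barriers themselves come next, in the same order of levels. On the geometries optimised at B3LYP-D3(BJ)/def2-SVP, the saddle point's and those of the minima on both sides, the barrier in electronic energy above the separated molecules in the gas phase comes to 5.1 kcal/mol at B3LYP-D3(BJ)/def2-SVP, 11.1 kcal/mol at M06-2X/6-311+G(d,p) and 12.6 kcal/mol at M06-2X/def2-TZVP.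

Now the reaction energies, for the same three levels in the same order. The calculation gives a reaction energy of -40.0 kcal/mol at B3LYP-D3(BJ)/def2-SVP in the gas phase, in electronic energy, between the separate, relaxed molecules of the two sides. Next comes a reaction energy of -38.2 kcal/mol at M06-2X/6-311+G(d,p)//B3LYP-D3(BJ)/def2-SVP in the gas phase, in electronic energy, between the separate, relaxed molecules of the two sides. The closing value is a reaction energy of -35.9 kcal/mol at M06-2X/def2-TZVP//B3LYP-D3(BJ)/def2-SVP in the gas phase, in electronic energy, between the separate, relaxed molecules of the two sides.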